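A: The same bonds hold on both sides of this step, and one drawing serves for start and end: `Clc1ccc(Cl)[cH:8][c:3]1[NH:1][C:2](=[O:6])[C@H:9]1[O:5]c2ccccc2[CH2:7]1`

B: The energies and coordinates come from a neural network potential named OrbMol v2.

A: The moving part is C2-N1. C2 carries O6 and C9, and N1 carries H1 and C3. C3 belongs to a benzene ring with chlorine on the carbon beside it and a second chlorine on the carbon past C8. C9 sits in a five-membered ring that holds O5 and C7 and is fused to another benzene ring.

B: What happens here is a turn around the carbon-nitrogen bond of an N-aryl amide.

A: The drawing leaves several things open. Which of C3 and H1 sits beside O6 at each end? What becomes of the two groups on N1 on the way over?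

B: C3 and H1 trade places: C3 is on the side of O6 in the starting form, H1 in the final form. At the top of the barrier both groups on N1 lean away from O6, one on each face of the carbonyl plane. In the starting form the torsion angle O6-C2-N1-C3 is about 0°, at the top of the barrier -113°, in the final form about 160°.

A: Does the axis itself stretch, and does N1 stay flat?

B: C2-N1 moves from 1.36 Å through 1.44 Å at the top of the barrier to 1.37 Å. The sum of the three bond angles at N1 is 360° in the starting form, about 350° at the top of the barrier and 355° in the final form. C2-O6 reads 1.20 Å at the top of the barrier, against 1.21 Å in the starting form and 1.21 Å in the final form.

A: Do the neighbouring bonds on either side of the axis join in?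

B: A turn about N1-C3 comes with the motion. The departure from flat about N1-C3 reads about 30° at the top of the barrier, against about 5° in the starting form and about 75° in the final form. A turn about C2-C9 comes with the motion. At the top of the barrier the torsion O6-C2-C9-C7 comes to -99°; it is about -55° in the starting form and about -80° in the final form.

A: H1 sits on N1 and O5 sits on C9, with C2 between them. How far apart do they travel?

B: H1···O5 is 2.1 Å in the starting form, 3.2 Å at the top of the barrier and 3.9 Å in the final form.

A: And how high does the barrier lie, and where does the final form lie?

B: The scale is gas-phase electronic energy, from the first minimum.

A: The path begins with a climb of 18.1 kcal/mol to the saddle point.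

B: The path was traced from a single initial conformer.

A: Counted from the start, the final form is 5.6 kcal/mol higher.

B: OrbMol v2 stands in for ωB97M-V/def2-TZVPD.

A: From the other end, the path begins with a return barrier of 12.5 kcal/mol.

B: Only one of the two paths over the top was computed.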